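Look at the two drawings with me, `N#CC(=O)O` on the left and `[H]/[O+]=[C-]\OC#N` on the right. The forecaster thought at once of a shift of the cyano group from a carbon to the oxygen next door. You can read the bookkeeping off the labelled reaction, `N#[C:9][C:6](=[O:4])[OH:8]>>[H]/[O+:8]=[C-:6]\[O:4][C:9]#N`. C9 is the cyano carbon, C6 the carbon that carries both oxygens, O4 the doubly bonded oxygen and O8 the hydroxy oxygen. Between reactant and product C6-C9 breaks and C9-O4 forms. The reacting atoms C6, C9 and O4 make a ring of three atoms at the saddle point.

What did the forecaster make of that ring? The forecaster pictured C9 bridging C6 and O4. It reasoned that the product would be a carbene-like species of high energy beside the acid it comes from. The forecaster argued that a strong carbonyl double bond would be given up and a carbon-carbon bond traded for a weaker carbon-oxygen single bond. It thought that the hydroxy group on C6 could help the product only somewhat, and that nothing else would reduce the cost. The forecaster concluded that the transition state should be late and should look like the product. It expected C6-C9 to be long and largely broken there, and it expected C9-O4 to be closing in while remaining longer than an ordinary single bond of its kind. For the barrier the forecaster reasoned from other shifts of this type that make carbenes out of closed-shell molecules, and it expected a height typical of them.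

The saddle point and the energies are the RGD1 data set's: electronic energies at B3LYP-D3/TZVP in the gas phase, each side as the set optimised it. The set assigned the saddle point to this reaction with a trained classifier and reports no path followed from it at a DFT level. Bond orders (Wiberg, IAO basis) and IAO charges are ours, at B3LYP-D3(BJ)/def2-SVP on the set's geometries.

Where does C9 sit in the ring? Take the new bond to begin with: the optimised saddle point has a C9-O4 distance of 1.47 Å at the transition state. On that length, the forecast of 1.78 Å for C9-O4 came out 0.31 Å too long. The old bond is next, and the same structure shows a C6-C9 distance of 1.63 Å. The forecast of 1.95 Å for C6-C9 came out 0.32 Å too long.

How far has each bond come? The bond orders speak to that: C9-O4 has made 61% of its change in bond order, and C6-C9 has made 37% of its change in bond order. You can also take the pair as one, where the two forming and breaking bonds have made 49% of their change in bond order on average. As to the place of the saddle point between the two sides, the blind forecast that the transition state would be late does not hold: the transition state is central.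

Now the energies, and here you want three numbers. The calculation gives a reaction energy that comes to 67.1 kcal/mol. For the way back you find a reverse barrier of 29.3 kcal/mol above the product. How high is the forward climb? The answer is a barrier of 96.4 kcal/mol above the reactant. For this height, the blind forecast of 72.0 kcal/mol for the barrier came out 24.4 kcal/mol too low.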